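In `[H]/N=[C:7](/C)[NH2:8].N/[N:9]=[CH:6]\N>>[H]/N=[C:7](/C)[C@@H:6](N)[N:9](N)[NH2:8]`, C7-C6 and N8-N9 have to be made and C7-N8 has to be broken. The bonds that change in this step: a carbon-carbon bond forms, a nitrogen-nitrogen bond forms, a carbon-nitrogen bond breaks and a carbon-nitrogen double bond becomes a single bond; the members of its class, steps that start from two molecules, drawn from a public data set and recomputed here, share this pattern. In the steps of one class the same bonds change and the same ones share an atom; the members have at most 10 non-hydrogen atoms. The first molecule, `[H]/N=[C:7](/C)[NH2:8]`, is an amidine: C7 carries a methyl group, a double bond to an imine nitrogen with one hydrogen on it, and N8 as an amino group. The second molecule, `N/[CH:6]=[N:9]\N`, is an open chain of four heavy atoms: C6 carries one hydrogen and an amino group and is double-bonded to N9, and N9 carries a second amino group. Both molecules are neutral as drawn. In the same step C6-N9 drops to a single bond. At the saddle point C7, C6, N9 and N8 are the reacting atoms, in a ring of four atoms. The product, `[H]/N=[C:7](/C)[C@@H:6](N)[N:9](N)[NH2:8]`, has C6 in the place on C7 that N8 held, next to the methyl group and the imine nitrogen. C6 now bears C7, N9, its amino group and its hydrogen, and is a stereocentre, drawn with one configuration. N9 bears C6, its amino group and N8, and N8 bears two hydrogens and N9. The geometries come from B3LYP-D3(BJ)/def2-SVP; the barriers, electronic energies in the gas phase, count from the separated molecules. This step's barrier reads 71.6 kcal/mol at B3LYP-D3(BJ)/def2-SVP and 76.5 kcal/mol at ωB97M-V/def2-TZVP, a move by +4.9 kcal/mol. Over 44 steps of the class, computed alike, that change has a median of +6.7 kcal/mol; its middle eight tenths run from +4.8 kcal/mol to +9.7 kcal/mol: this step lies inside that span. The barrier at ωB97M-V/def2-TZVP of a next step computed alike is estimated by its barrier at B3LYP-D3(BJ)/def2-SVP with the class's median added, give or take 3.0 kcal/mol: eight of ten or more of the counted steps lay inside. If nothing is added, this step's barrier at B3LYP-D3(BJ)/def2-SVP is 4.9 kcal/mol off the one at ωB97M-V/def2-TZVP; the class's median added gives a sum of 78.3 kcal/mol, 1.8 kcal/mol away: within the allowance. This step belongs to the 44 steps counted.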